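The question is which bonds change, and at what energy cost, when `[CH2:3]=[CH:2]/[CH:8]=[CH:9]/COC[C:4](=[CH2:6])COC` closes to `COC[C@@]12CCC=C[C@@H]1COC2`.

C4 carries a methoxymethyl group and a tether of methylene, oxygen and methylene, and it is doubly bonded to the methylene end C6. The tether ends on C9, which is doubly bonded to C8. C8 is singly bonded to C2, and C2 is doubly bonded to the methylene end C3. The chain from C9 to C3 is therefore a diene, and C4 with C6 is an alkene. C3-C6 forms and C9-C4 forms. C2-C8 rises to a double bond, while C3-C2, C8-C9 and C6-C4 each drop to a single bond. The product as drawn holds a six-membered carbon ring fused to a five-membered ring that contains the ether oxygen.

From these structures one would expect a cycloaddition. The forecaster reasoned that both bonds would form in a single concerted event through one transition state. It reasoned that no intermediate would lie on the path. The two bonds should still differ in progress. The forecaster expected C3-C6 to change before C9-C4 because C4 would become quaternary and C3 and C6 could meet freely as unsubstituted methylene ends. The forecaster reasoned that the short tether would keep that difference moderate. For the height of the barrier, the forecaster reasoned from an unactivated alkene adding to an unactivated diene, with the tether expected to help. The forecaster pictured a central transition state with partial bonding of moderate extent.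

Now the path, from the reactant end to the product end. The level is B3LYP-D3(BJ)/def2-SVP in the gas phase and the energies are given in electronic energy, unless something else is named; a barrier is counted from the minimum at the reactant end of the path. Bond orders are Wiberg bond orders in the IAO basis. The molecule offers two distances to watch, those of the new bonds, and at 24% of the stretch of the path in which the bonds change the electronic energy at B3LYP-D3(BJ)/def2-SVP in the gas phase is 13.7 kcal/mol above the minimum at the reactant end of the path, with C3-C6 at 2.43 Å (bond order 0.16), C9-C4 at 2.50 Å (0.12).

Where does the transition state lie? The transition state comes at 44% of the stretch of the path in which the bonds change.

How high is that point? The calculation finds a barrier in electronic energy above the minimum at the reactant end of the path at B3LYP-D3(BJ)/def2-SVP in the gas phase that comes to 17.5 kcal/mol. Beside it stands a barrier in electronic energy above the minimum at the reactant end of the path at ωB97M-V/def2-TZVP//B3LYP-D3(BJ)/def2-SVP in the gas phase that comes to 22.1 kcal/mol. On the height of the climb, the blind forecast of 24.0 kcal/mol for the barrier in electronic energy above the minimum at the reactant end of the path at B3LYP-D3(BJ)/def2-SVP in the gas phase was 6.5 kcal/mol too high. The blind forecast that the transition state would be central does not hold: judged by how far the bond changes have come, the transition state is early.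

The next thing to look at is the same pair of distances on the way to the product. At 76% of the stretch of the path in which the bonds change the electronic energy at B3LYP-D3(BJ)/def2-SVP in the gas phase is 2.5 kcal/mol below the minimum at the reactant end of the path, with C3-C6 at 1.80 Å (bond order 0.87), C9-C4 at 2.00 Å (0.73).

Two questions on the course of the reaction remain: how many stages the path has, and in what sequence the new bonds change. The blind forecast that the path would run in one stage holds: the path runs in one stage. As for the sequence of the two new bonds, the forecast that C3-C6 would change before C9-C4 along the path has the numbers leaning in its favour: they put C3-C6 ahead, though not by enough on every measure for a firm call.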